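`[c:1]1([N:9]2[CH2:2][CH2:8][N:4]([C@@H:7](C)C(=O)C)[CH2:3][CH2:5]2)cc2c(c[c:6]1F)c(c(C(O)=O)cn2CC)=O`

On both sides of this step the fused aromatic core keeps its acid, its ketone, its ethyl group and the fluorine on C6, and the side chain on N4 keeps its methyl and acetyl groups.

`[c:1]1([N:9]2[CH2:2][CH2:8][N:4]([C@@H:7](C)C(=O)C)[CH2:3][CH2:5]2)cc2c(c[c:6]1F)c(c(C(O)=O)cn2CC)=O`

No bond forms or breaks: this is a piperazine ring leaving its chair. The moving part is the ring path C2-C8-N4-C3-C5-N9, with N9 bonded to C1 of the core and N4 bonded to C7. Behind both energies and geometries stands a neural network potential, OrbMol v2. In the chair, C7 on N4 is equatorial.

The forecaster treated the ring as a saturated one with nitrogens at opposite corners, which had to pass a partly eclipsed crest before settling into a flexible twist-boat. Nitrogen offered fewer hydrogens to eclipse than carbon, but the shorter carbon-nitrogen bonds roughly offset that lost strain, so the estimate began from the ordinary cost for such a ring. N9, partly flattened by conjugation with the aromatic system, was taken to soften torsions at that end and to trim the cost of distortion a little. The fluorine on C6 beside N9, however, already forced the ring to twist from the aromatic plane, and C2 and C5 met that fluorine and the aromatic hydrogen on the other side, which limited any gain in the twist-boat and left little net benefit. The branched C7 group sat comfortably in the chair and was expected to turn pseudo-equatorial in the twist-boat, with added contact against hydrogens on C3 and C8. N4 could pyramidalize and rotate the group away, so that penalty seemed small, and a weak contact between the carbonyl and ring hydrogens seemed negligible. The forecast therefore placed the barrier a little above its starting figure and kept the twist-boat at its starting figure above the chair.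

From the chair the ring moves to a twist-boat. Barriers count from the starting minimum, in gas-phase electronic energy. The path from the chair requires a climb of 9.4 kcal/mol to the saddle point. The barrier rests on one initial conformer. The forecast of 10.5 kcal/mol for the barrier lay 1.1 kcal/mol too high. The potential imitates ωB97M-V/def2-TZVPD. Counted from the start, the final form is 5.1 kcal/mol higher. The twist-boat then needs 4.3 kcal/mol for the reverse step. For end minus start the forecast was 5.8 kcal/mol, 0.7 kcal/mol too high.

Along the path, a turn about C1-N9 comes with the motion. The twist about C1-N9 (zero when flat) is about 25° at the top. The sum of the three bond angles at N9 moves from about 345° through 359° at the top to about 355°. The ring's puckering amplitude is 0.58 Å in the chair, 0.61 Å at the top and 0.74 Å in the twist-boat. Other ways out of this chair, and the other chair, were not computed.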